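A: Take the six-membered ring of `O=[C:6]1[O:5][CH2:3][CH:4]=[CH:9][C@@H:1]1C1CC1`. C1 carries the cyclopropyl group and stands next to C9, which shares the ring double bond with C4. C6 carries the carbonyl oxygen, and O5 links C6 to the methylene carbon C3.

B: Which bonds have to change?

A: C1-C6 breaks and C3-O5 breaks. C1-C9 and C4-C3 each rise to a double bond, O5-C6 rises to a double bond, and C9-C4 drops to a single bond. What comes apart is `O=C=O` and the diene `C=C/C=C\C1CC1`.

B: Where was the saddle point found?

A: The saddle point and the minima on both sides were optimised at B3LYP-D3(BJ)/def2-SVP. Every other level here is a single point on those geometries.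

B: Then the questions are open. How high is the barrier at the geometry's own level, what does each other level give, and how far does each one stand from the geometry's own?

A: For the count, energies are given in electronic energy at B3LYP-D3(BJ)/def2-SVP in the gas phase, unless something else is named, and a barrier is counted from the reactant at its lowest located minimum. The calculation arrives at a barrier of 43.1 kcal/mol in electronic energy above the reactant at its lowest located minimum at B3LYP-D3(BJ)/def2-SVP in the gas phase.

B: Now the two levels that differ from it in the basis set alone.

A: The first of them has a barrier of 41.7 kcal/mol in electronic energy above the reactant at its lowest located minimum at B3LYP-D3(BJ)/6-31G(d)//B3LYP-D3(BJ)/def2-SVP in the gas phase. The second has a barrier of 40.5 kcal/mol in electronic energy above the reactant at its lowest located minimum at B3LYP-D3(BJ)/def2-TZVP//B3LYP-D3(BJ)/def2-SVP in the gas phase.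

B: And the two levels with another functional in their names?

A: One brings a barrier of 50.2 kcal/mol in electronic energy above the reactant at its lowest located minimum at M06-2X/def2-TZVP//B3LYP-D3(BJ)/def2-SVP in the gas phase. The other brings a barrier of 46.3 kcal/mol in electronic energy above the reactant at its lowest located minimum at PBE0-D3(BJ)/def2-TZVP//B3LYP-D3(BJ)/def2-SVP in the gas phase.

B: What about the two sides of the step, the lactone ring against the diene and its partner?

A: The geometry's own level has a reaction energy in electronic energy between the separate, relaxed molecules of the two sides at B3LYP-D3(BJ)/def2-SVP in the gas phase that comes to -1.3 kcal/mol. Next stands a reaction energy in electronic energy between the separate, relaxed molecules of the two sides at B3LYP-D3(BJ)/6-31G(d)//B3LYP-D3(BJ)/def2-SVP in the gas phase that comes to -0.3 kcal/mol. Then comes a reaction energy in electronic energy between the separate, relaxed molecules of the two sides at B3LYP-D3(BJ)/def2-TZVP//B3LYP-D3(BJ)/def2-SVP in the gas phase that comes to -7.8 kcal/mol. For the third of the other levels there is a reaction energy in electronic energy between the separate, relaxed molecules of the two sides at M06-2X/def2-TZVP//B3LYP-D3(BJ)/def2-SVP in the gas phase that comes to -1.3 kcal/mol. The last entry is a reaction energy in electronic energy between the separate, relaxed molecules of the two sides at PBE0-D3(BJ)/def2-TZVP//B3LYP-D3(BJ)/def2-SVP in the gas phase that comes to 0.5 kcal/mol.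

B: Back to the saddle point, then, in the same sequence. How far does each barrier stand from the geometry's own level?

A: Going from B3LYP-D3(BJ)/def2-SVP to B3LYP-D3(BJ)/6-31G(d)//B3LYP-D3(BJ)/def2-SVP, in electronic energy in the gas phase, lowers the barrier, counted from the reactant at its lowest located minimum, by 1.4 kcal/mol. Going from B3LYP-D3(BJ)/def2-SVP to B3LYP-D3(BJ)/def2-TZVP//B3LYP-D3(BJ)/def2-SVP, in electronic energy in the gas phase, lowers the barrier, counted from the reactant at its lowest located minimum, by 2.6 kcal/mol.

B: And the remaining two?

A: Going from B3LYP-D3(BJ)/def2-SVP to M06-2X/def2-TZVP//B3LYP-D3(BJ)/def2-SVP, in electronic energy in the gas phase, raises the barrier, counted from the reactant at its lowest located minimum, by 7.1 kcal/mol. Going from B3LYP-D3(BJ)/def2-SVP to PBE0-D3(BJ)/def2-TZVP//B3LYP-D3(BJ)/def2-SVP, in electronic energy in the gas phase, raises the barrier, counted from the reactant at its lowest located minimum, by 3.2 kcal/mol.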